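`N#CCC[C:6](CCC#N)=[O+:2][O-:9].C[OH:8]`

Two chains, each made of two methylene units and a terminal cyano group, sit on the reacting carbon C6 in the step `N#CCC[C:6](CCC#N)=[O+:2][O-:9].C[OH:8]>>C[O:8][C:6](CCC#N)(CCC#N)[O:2][OH:9]`. The step drawn here, read from left to right, is an addition of the O-H bond of a single water or alcohol molecule across a carbonyl oxide, computed in the gas phase. The carbonyl oxide on the left, `N#CCC[C:6](CCC#N)=[O+:2][O-:9]`, is a neutral molecule with separated formal charges: C6 is doubly bonded to O2, which bears a formal positive charge, and the terminal oxygen O9 on O2 bears a formal negative charge. Its partner, methanol, `C[OH:8]`, brings the hydroxyl oxygen O8, which carries a methyl group and the hydrogen H8. On the right stands one molecule, `C[O:8][C:6](CCC#N)(CCC#N)[O:2][OH:9]`. Two bonds are new there: C6-O8 joins the methanol oxygen to the carbon of the carbonyl oxide, and O9-H8 places the hydrogen on the terminal oxygen. O8-H8 breaks. C6-O2 drops to a single bond, and O2 and O9 carry no formal charge on the right. C6 has three bonded neighbours on the left and four on the right, all held by single bonds. Among these four, O8 belongs to a methoxy group and O2 to a hydroperoxy group that ends at H8. The class is one in which two molecules become one; a single level serves throughout, B3LYP-D3(BJ)/def2-SVP in the gas phase, for geometries and harmonic frequencies too; both reaction energies are differences between the separate, relaxed molecules of the two sides, product side less reactant side. In electronic energy the reaction energy is -44.8 kcal/mol, with zero-point energy -41.3 kcal/mol: this step's correction comes to +3.5 kcal/mol. Joining two molecules into one turns part of their free motion into vibrations; each vibration holds zero-point energy even at absolute zero, and the product side carries more of that energy. Taking every class together, over 22,029 computed steps in which two molecules become one, none larger than 28 non-hydrogen atoms, around a median of +4.5 kcal/mol, four in five of the corrections lie from +3.4 kcal/mol to +5.6 kcal/mol; for a step whose class is not counted, that gives: electronic reaction energy plus 4.5 kcal/mol, margin 1.1 kcal/mol. That count is mostly of cycloadditions, though, and a whole class of any kind can lie outside its margin. For the 95 steps counted in this class alone the correction has a median of +3.7 kcal/mol and spans +2.9 kcal/mol to +4.9 kcal/mol in four cases of five; the step told here stands inside that range. The reaction energy with zero-point energy of a further step of this class is estimated by its electronic reaction energy plus 3.7 kcal/mol, the margin being 1.2 kcal/mol, that range's farthest reach from its median; neither margin says how accurate a reaction energy is at this level: each measures the spread of the correction. On this step, by the count of molecules alone, -44.8 kcal/mol plus 4.5 kcal/mol gives -40.3 kcal/mol, 1.0 kcal/mol from the computed -41.3 kcal/mol: inside the count's margin of 1.1 kcal/mol. By the class's median, -44.8 kcal/mol plus 3.7 kcal/mol, the estimate for this step is -41.1 kcal/mol: a gap of 0.2 kcal/mol to the computed -41.3 kcal/mol, inside the class's margin of 1.2 kcal/mol; here the class's rule comes nearer.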